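In the step `Fc1ccccc1[C:5]#[N+:8][O-:1].C[C:3]#[CH:4]>>C[c:3]1[c:5](-c2ccccc2F)[n:8][o:1][cH:4]1`, C5 carries a fluorophenyl ring, with the fluorine on the ring carbon next to the point of attachment, and C5 is bonded to N8, which is bonded to O1. C3 carries a methyl group, and C4, at the other end of the triple bond, carries a hydrogen. The step drawn here, read from left to right, is a 1,3-dipolar cycloaddition of a nitrile oxide to an alkyne. Partner A is `[O-:1][N+:8]#[C:5]c1ccccc1F`, which bears O1, C5 and N8, and partner B is `[CH:4]#[C:3]C`, which bears C3 and C4. Two bonds have to form, C5-C3 and O1-C4. The drawn product contains a ring of five atoms.

The forecaster reasoned that neither the methyl group nor the fluorophenyl ring would strongly activate the molecule that bears it. It expected a real barrier because two pi systems would have to distort and approach. The forecaster judged that the barrier would lie a little above that of unsubstituted partners. Both forming bonds were expected to be long at the transition state. The forecaster reasoned that the oxygen end of the dipole would be a weaker bonder, and that O1-C4 would therefore be the longer distance. It thought the dipole carbon would engage first and the oxygen would follow, which would put C5-C3 further along in bond order.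

The calculation locates a saddle point with a single imaginary frequency of 451i cm-1, and the path has a single stage. At the transition state the reacting atoms form a ring of five atoms. The optimised structure has C5-C3 at 2.24 Å and O1-C4 at 2.27 Å at the transition state. For the carbon-carbon distance, the forecast of 2.20 Å for C5-C3 proved 0.04 Å too short, which counts as a hit. The forecast of 2.40 Å for O1-C4 proved 0.13 Å too long, which counts as a hit. The new bonds reach C5-C3 at 1.44 Å at the product end of the path and O1-C4 at 1.34 Å.

How far has each bond come at the saddle point? Bond orders are Wiberg bond orders in the IAO basis and charges are IAO charges, at B3LYP-D3(BJ)/def2-SVP. C5-C3 has made 22% of its change in bond order at the transition state, and O1-C4 has made 19% of its change in bond order. On the standing of the two new bonds, the blind forecast that C5-C3 would be further along than O1-C4 at the transition state does not hold: C5-C3 and O1-C4 are about equally far along at the transition state. On average the two forming bonds stand at 20% of their change in bond order at the transition state, and this is an early transition state. Among the bonds already present in the partners, the structure shows an N8-O1 bond order of 1.42 at the transition state, a C5-N8 bond order of 2.08 and a C3-C4 bond order of 2.59.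

How high is the barrier? Unless something else is named, an energy here is an electronic energy at ωB97M-V/def2-TZVP on geometries from B3LYP-D3(BJ)/def2-SVP in the gas phase and a barrier is counted from the separated molecules. The calculation gives a barrier of 16.6 kcal/mol above the separated molecules, in electronic energy at ωB97M-V/def2-TZVP//B3LYP-D3(BJ)/def2-SVP in the gas phase. The blind forecast of 15.0 kcal/mol for the barrier in electronic energy above the separated molecules at ωB97M-V/def2-TZVP//B3LYP-D3(BJ)/def2-SVP in the gas phase proved 1.6 kcal/mol too low, which counts as a hit.

What does it cost to bend each partner into shape? The electronic distortion energy of partner B at B3LYP-D3(BJ)/def2-SVP in the gas phase, 7.1 kcal/mol, is smaller than that of partner A, 19.3 kcal/mol. The 19.3 kcal/mol of electronic energy to distort partner A, the 7.1 kcal/mol of electronic energy to distort partner B and the electronic interaction energy of -14.0 kcal/mol between them add up to the barrier of 12.4 kcal/mol in electronic energy above the separated molecules at B3LYP-D3(BJ)/def2-SVP in the gas phase. Which pairing of frontier orbitals has the narrower gap? The gap from the HOMO of partner B to the LUMO of partner A at B3LYP-D3(BJ)/def2-SVP, 5.6 eV, is smaller than the gap from the HOMO of partner A to the LUMO of partner B at B3LYP-D3(BJ)/def2-SVP, 7.9 eV.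

Where does the step end? Its end point comes with a reaction energy of -82.1 kcal/mol between the separate, relaxed molecules of the two sides, in electronic energy at ωB97M-V/def2-TZVP//B3LYP-D3(BJ)/def2-SVP in the gas phase.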